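`COC(=O)[CH:3]=[N+:6]=[N-:7].c1coc(C[C:2]#[CH:8])n1`

Reading the drawing first. C3 carries the ester group and one hydrogen, and it is double-bonded to N6, which leads on to the terminal N7 of the diazo unit. On the other partner, C8 is the terminal alkyne carbon with its hydrogen, and C2 is the internal alkyne carbon, carrying a methylene group that links it to the oxazole ring. The step as drawn: `COC(=O)[CH:3]=[N+:6]=[N-:7].c1coc(C[C:2]#[CH:8])n1>>COC(=O)[C@H:3]1[N:6]=[N:7][C:2](Cc2ncco2)=[CH:8]1`.

The step drawn here, read from left to right, is a 1,3-dipolar cycloaddition of a diazo compound to an alkyne.

Two new bonds form, C3-C8 and N7-C2, and these close a five-membered ring of C3, N6, N7, C2 and C8. The C3-N6 bond drops to a single bond. In the drawn product C3 is a saturated ring carbon with its hydrogen and ester group, while N6-N7 and C8-C2 stand as double bonds. In the transition state the ester carbonyl group is s-trans to the C3-N6 double bond, with the reacting atoms in a ring of five.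

What would one make of this from the structures alone? The forecaster reasoned that the ester group on C3 would stabilise the dipole and raise the barrier. The forecaster judged the alkyne essentially unactivated, with only a methylene-linked heteroaryl group on it. One would then expect no strong complementary polarisation between the partners. The forecaster expected a strongly negative reaction energy from two pi bonds traded for two sigma bonds. It reasoned that the ester leaving conjugation with the dipole would temper that release.

So how high is the climb?

The level is ωB97M-V/def2-TZVP//B3LYP-D3(BJ)/def2-SVP in the gas phase, the energies are given in electronic energy and a barrier is counted from the separated molecules, unless something else is named. The calculation arrives at a barrier of 18.5 kcal/mol in electronic energy above the separated molecules at ωB97M-V/def2-TZVP//B3LYP-D3(BJ)/def2-SVP in the gas phase. The blind forecast of 18.5 kcal/mol for the barrier in electronic energy above the separated molecules at ωB97M-V/def2-TZVP//B3LYP-D3(BJ)/def2-SVP in the gas phase proved exactly right, which counts as a hit.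

Now the same geometries at other levels. Side by side, the barrier in electronic energy above the separated molecules in the gas phase, always with the saddle point and the minima on both sides as optimised at B3LYP-D3(BJ)/def2-SVP, comes to 14.7 kcal/mol at B3LYP-D3(BJ)/def2-SVP, 15.9 kcal/mol at PBE0-D3(BJ)/def2-TZVP, 20.7 kcal/mol at ωB97X-D/def2-TZVP and 18.5 kcal/mol at ωB97M-V/def2-TZVP. For the first of the two shifts in my notes, set against B3LYP-D3(BJ)/def2-SVP, PBE0-D3(BJ)/def2-TZVP//B3LYP-D3(BJ)/def2-SVP raises the barrier, counted from the separated molecules, by 1.2 kcal/mol; both barriers are in electronic energy in the gas phase. And for the second, set against B3LYP-D3(BJ)/def2-SVP, ωB97X-D/def2-TZVP//B3LYP-D3(BJ)/def2-SVP raises the barrier, counted from the separated molecules, by 6.0 kcal/mol; both barriers are in electronic energy in the gas phase.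

Last come the continuum media. For the first of them, at B3LYP-D3(BJ)/def2-SVP, in electronic energy, a conductor-like polarizable continuum model of acetonitrile in place of the gas phase raises the barrier, counted from the separated molecules, by 2.0 kcal/mol. Swapping the model for that solvent, at B3LYP-D3(BJ)/def2-SVP, in electronic energy, the SMD (solvation model based on density) continuum model of acetonitrile in place of the gas phase raises the barrier, counted from the separated molecules, by 1.1 kcal/mol. With the second solvent, at B3LYP-D3(BJ)/def2-SVP, in electronic energy, a conductor-like polarizable continuum model of toluene in place of the gas phase raises the barrier, counted from the separated molecules, by 1.1 kcal/mol. Under that solvent's other model, at B3LYP-D3(BJ)/def2-SVP, in electronic energy, the SMD (solvation model based on density) continuum model of toluene in place of the gas phase moves the barrier, counted from the separated molecules, by 0.4 kcal/mol: the two values count as about the same.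

Where does the step lead? The step ends in a reaction energy that comes to -44.3 kcal/mol in electronic energy between the minima at the two ends of the path at ωB97M-V/def2-TZVP//B3LYP-D3(BJ)/def2-SVP in the gas phase. The step also shows a reaction energy that comes to -39.0 kcal/mol in electronic energy between the minima at the two ends of the path at B3LYP-D3(BJ)/def2-SVP in the gas phase. The step also has a reaction energy that comes to -50.2 kcal/mol in electronic energy between the separate, relaxed molecules of the two sides at ωB97M-V/def2-TZVP//B3LYP-D3(BJ)/def2-SVP in the gas phase. The blind forecast of -40.0 kcal/mol for the reaction energy in electronic energy between the separate, relaxed molecules of the two sides at ωB97M-V/def2-TZVP//B3LYP-D3(BJ)/def2-SVP in the gas phase proved 10.2 kcal/mol too high.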